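`C[Si-:5](C)[S@H+:8]CCc1ccccc1`

The question is how high the barrier of the step below is, given that one saddle point can be quoted as several different numbers, all of them correct.

On the left, Si5 carries two methyl groups and a formal negative charge. Its neighbour S8 carries a formal positive charge, the hydrogen H8 and a two-carbon chain that ends in a phenyl ring. The reaction as drawn is `C[Si-:5](C)[S@H+:8]CCc1ccccc1>>C[SiH:5](C)[S:8]CCc1ccccc1`. Reading the two sides against each other, the Si5-H8 bond forms and the S8-H8 bond breaks, and the right-hand side shows no formal charges at all.

As drawn, from left to right, this step is a shift of a hydrogen from sulfur to silicon in the Lewis adduct of a silylene with a single thiol molecule, the second half of the insertion into the S-H bond, computed in the gas phase.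

What is open can be put as questions. How high is the saddle point? What number belongs to each kind of energy? From which zero does the count start?

Here the level is ωB97M-V/def2-TZVP//B3LYP-D3(BJ)/def2-SVP in the gas phase, energies are told in electronic energy and a barrier is measured from the reactant at its lowest located minimum, save where something else is named. On that footing the step has a 15.6 kcal/mol barrier at ωB97M-V/def2-TZVP//B3LYP-D3(BJ)/def2-SVP in the gas phase, in electronic energy, above the reactant at its lowest located minimum.

The series of corrections opens with a 13.3 kcal/mol barrier at ωB97M-V/def2-TZVP//B3LYP-D3(BJ)/def2-SVP in the gas phase, in electronic energy with zero-point energy, above the reactant at its lowest located minimum. Next comes a 13.1 kcal/mol barrier at ωB97M-V/def2-TZVP//B3LYP-D3(BJ)/def2-SVP in the gas phase, in enthalpy, above the reactant at its lowest located minimum. Then comes a 13.7 kcal/mol barrier at ωB97M-V/def2-TZVP//B3LYP-D3(BJ)/def2-SVP in the gas phase, in free energy (harmonic, 1 atm), above the reactant at its lowest located minimum. The treatment of the low modes brings a 13.5 kcal/mol barrier at ωB97M-V/def2-TZVP//B3LYP-D3(BJ)/def2-SVP in the gas phase, in free energy (low modes after Grimme, 1 atm), above the reactant at its lowest located minimum.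

The standard state of a free energy is the reference condition assigned to each species, which for dissolved species is a fixed concentration. On the concentration scale the step has a 13.7 kcal/mol barrier at ωB97M-V/def2-TZVP//B3LYP-D3(BJ)/def2-SVP in the gas phase, in free energy (harmonic, 1 M), above the reactant at its lowest located minimum. That scale, combined with the low-mode treatment, yields a 13.5 kcal/mol barrier at ωB97M-V/def2-TZVP//B3LYP-D3(BJ)/def2-SVP in the gas phase, in free energy (low modes after Grimme, 1 M), above the reactant at its lowest located minimum.

From where is the count made? Every figure so far starts from the reactant at its lowest located minimum. The path offers a second possible zero. With it the step has an 11.5 kcal/mol barrier at ωB97M-V/def2-TZVP//B3LYP-D3(BJ)/def2-SVP in the gas phase, in electronic energy, above the minimum at the reactant end of the path.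

Where does the step lead?

The step has a -56.3 kcal/mol reaction energy at B3LYP-D3(BJ)/def2-SVP in the gas phase, in electronic energy, between the minima at the two ends of the path.

It shows a -58.3 kcal/mol reaction energy at ωB97M-V/def2-TZVP//B3LYP-D3(BJ)/def2-SVP in the gas phase, in electronic energy, between the minima at the two ends of the path.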